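Bonds to make and break in `[CH:1]#[CH:9].C1CO[BH:6]O1>>C1CO[B:6]([CH:1]=[CH2:9])O1`: C1-B6 and C9-H6 are new on the right, and B6-H6 is gone.

As drawn, from left to right, this step is a hydroboration of an alkyne by a free monomeric borane, boron and hydrogen adding to one side over four centres.

The left side has two molecules. One is ethyne, with C1 and C9 joined by a triple bond and one hydrogen on each carbon. The other is the borane, a five-membered ring of boron, two oxygens and two carbons. B6 is bonded to both oxygens and bears H6, its one hydrogen. The two ring carbons are methylene groups.

The right side has one molecule, with a vinyl group on B6 of that ring. H6 passes from B6 to C9. B6 bears C1 where H6 stood. C1 carries one hydrogen and is bonded to B6 and C9. C9 carries two hydrogens, its own and the former H6, and is the methylene end of the vinyl group. C1-C9 is drawn double on this side.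

The geometries come from B3LYP-D3(BJ)/def2-SVP and stay the same at both levels; each reaction energy is taken between the separate, relaxed molecules of the two sides; all energies are electronic energies in the gas phase. This step's reaction energy is -51.8 kcal/mol at B3LYP/def2-SVP and -54.8 kcal/mol at B3LYP-D3(BJ)/def2-SVP: the reaction energy shifts by -3.0 kcal/mol. Within the class, over 104 counted steps, the same change of level shifts the reaction energy by -5.3 kcal/mol in the median, by -8.0 kcal/mol to -4.2 kcal/mol in eight of ten; among those counted, this step lies over that span. For a further step of this class, take 5.3 kcal/mol off its reaction energy at B3LYP/def2-SVP to estimate the one at B3LYP-D3(BJ)/def2-SVP, with a margin of 2.7 kcal/mol, that span's farthest reach from its median; the margin tells how well the one level can stand in for the other in this class, not how accurate either is. Worked on this step, -51.8 kcal/mol less 5.3 kcal/mol makes -57.1 kcal/mol, against -54.8 kcal/mol at B3LYP-D3(BJ)/def2-SVP; the difference, 2.3 kcal/mol, is inside the margin; since the margin is the span's longer side, a step beyond the end nearer the median can still lie inside it.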